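Start at the reactant end of the path, where every bond still stands as drawn: `N#Cc1ccc([C@H:3]2[CH:6]=[CH:8][CH2:4][S@:2](=O)[O:1]2)cc1>>N#Cc1ccc(/[CH:3]=[CH:6]\[CH:8]=[CH2:4])cc1.O=[S:2]=[O:1]`. As drawn, from left to right, this step is a retro-hetero-Diels-Alder loss of sulfur dioxide from a sultine to a diene.

I read the reactant the way I read any substrate, walking round its ring one atom at a time. The six-membered ring runs C3, C6, C8, C4, S2, O1 and back to C3. C3 is a ring carbon with one hydrogen, and it carries the aryl group, a benzene ring with a cyano group para to the point of attachment. O1 links C3 to S2, so C3 bears oxygen and the aryl group and stands next to the double bond. C6 and C8 are the two alkene carbons, each with one hydrogen, and they share the only carbon-carbon double bond of the ring. C4 is a plain methylene between C8 and the sulfur. S2 is bonded to C4 and to O1, and it carries a second oxygen outside the ring, drawn with a sulfur-oxygen double bond. C3 and S2 are both stereocentres as drawn. Apart from hydrogen, C4, C6 and C8 carry no substituent, so the aryl group on C3 is the one group on the carbon atoms that react.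

The two sides of the arrow say what has to change. Two bonds of the ring break: C4-S2 and C3-O1. The sulfur leaves with O1 and its outer oxygen as `O=[S:2]=[O:1]`, and O1-S2 rises to a double bond. The carbons C3, C6, C8 and C4 remain as the open-chain diene `[CH2:4]=[CH:8]/[CH:6]=[CH:3]\c1ccc(C#N)cc1`, with the aryl group still on C3 and C4 now a terminal methylene. In that chain C8-C6 drops to a single bond. C4-C8 rises to a double bond, and so does C6-C3. At the saddle point the reacting atoms form a ring of six atoms, C3, C6, C8, C4, S2 and O1, and the arrangement is endo.

Counted from the minimum at the reactant end of the path, the energies are electronic, at B3LYP-D3(BJ)/def2-SVP in the gas phase; how far a bond has come is measured by the share made of its change in Wiberg bond order from end to end of the path. This step's barrier is 20.5 kcal/mol and its reaction energy +7.7 kcal/mol. The saddle point in numbers: C4-S2 2.23 Å (bond order 0.44) and C3-O1 2.00 Å (bond order 0.37). 56%: so far, on the mean, the two breaking bonds have come at the saddle point; over 276 steps of the class, computed alike, the median is 55%, and the middle eight tenths run from 53% to 57%: this step lies at the upper edge of that span, within a point of its end. Cut in two at their median reaction energy, +7.3 kcal/mol, these steps part so: the less uphill half has its saddle points at a median of 54%, the other half at 56%: in this class the bonds have come less far at the saddle points of the less uphill steps; this step is of the more uphill half. Three classes, computed alike and ordered by their median reaction energies, each with that median and, behind it, the median of how far the bonds have come at its saddle points: a 1,3-dipolar cycloaddition of a nitrile oxide to an alkyne, 158 steps: -76.0 kcal/mol, 18%; a six-electron ring closure of a dienylketene to a cyclohexa-2,4-dienone, 176 steps: -29.4 kcal/mol, 26%; this step's class, 276 steps: +7.3 kcal/mol, 55%. A next step of this step's class has 2 points to allow for around the class's median: eight of ten or more of its steps keep within that; less far the less uphill that next step is.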